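In `CC(C)[CH2:4][C:5](=O)[N:2]=[N+:1]=[N-:3]` the carbonyl carbon C5 carries three groups: the oxygen, the methylene carbon C4 and the azide chain through N2. C4 in turn bears an isopropyl group, which stands outside the reacting atoms. The chain runs N2, N1, N3, with a formal positive charge on N1 and a formal negative charge on N3.

What has to change on the way to `CC(C)[CH2:4][N:2]=[C:5]=O` and `[N:1]#[N:3]`? On the right of the arrow, C4 is bonded to N2 and no longer to C5. So C4-N2 forms, C4-C5 breaks and N2-N1 breaks. C5-N2 rises to a double bond and N1-N3 to a triple bond, and N1 and N3 leave as a molecule of dinitrogen. All of this is one step, with one saddle point between the two sides.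

That saddle point and the minima on both sides were optimised at B3LYP-D3(BJ)/def2-SVP in gas phase. Every other level below is a single point on those structures. Two questions stay open. How high is the barrier at each level? And how far does each barrier stand from the one at the level of the optimisation?

Start with the height. Energies are given in electronic energy at B3LYP-D3(BJ)/def2-SVP in the gas phase, unless something else is named, and a barrier is counted from the reactant at its lowest located minimum. The step from `CC(C)CC(=O)N=[N+]=[N-]` has a 35.5 kcal/mol barrier in electronic energy above the reactant at its lowest located minimum at B3LYP-D3(BJ)/def2-SVP in the gas phase.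

A second functional on the same basis set comes next. The saddle point there carries a 38.1 kcal/mol barrier in electronic energy above the reactant at its lowest located minimum at ωB97X-D/def2-SVP//B3LYP-D3(BJ)/def2-SVP in the gas phase.

The third level brings another functional and another basis set at once. The calculation now gives the step a 26.9 kcal/mol barrier in electronic energy above the reactant at its lowest located minimum at ωB97M-V/def2-TZVP//B3LYP-D3(BJ)/def2-SVP in the gas phase.

Now the two ends of the arrow, with the three levels in the same order. The step as drawn has a reaction energy in electronic energy between the separate, relaxed molecules of the two sides at B3LYP-D3(BJ)/def2-SVP in the gas phase that comes to -43.6 kcal/mol. Beside it stands a reaction energy in electronic energy between the separate, relaxed molecules of the two sides at ωB97X-D/def2-SVP//B3LYP-D3(BJ)/def2-SVP in the gas phase that comes to -45.7 kcal/mol. The third calculation brings a reaction energy in electronic energy between the separate, relaxed molecules of the two sides at ωB97M-V/def2-TZVP//B3LYP-D3(BJ)/def2-SVP in the gas phase that comes to -52.3 kcal/mol.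

How far apart, then, do the barriers stand? Set against B3LYP-D3(BJ)/def2-SVP, ωB97X-D/def2-SVP//B3LYP-D3(BJ)/def2-SVP raises the barrier, counted from the reactant at its lowest located minimum, by 2.6 kcal/mol, both in electronic energy in the gas phase. For the last of the three, set against B3LYP-D3(BJ)/def2-SVP, ωB97M-V/def2-TZVP//B3LYP-D3(BJ)/def2-SVP lowers the barrier, counted from the reactant at its lowest located minimum, by 8.5 kcal/mol, both in electronic energy in the gas phase.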